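`O=[c:5]1[o:3][n:7][c:2](-[c:9]2cccnc2)[o:8]1`

Question: what changes, bond by bond, between the two sides of the step below? On the left a pyridine ring sits on C2 through C9, and C5 carries a carbonyl oxygen, in the reaction `O=[c:5]1[o:3][n:7][c:2](-[c:9]2cccnc2)[o:8]1>>O=[C:5]=[O:3].c1cnc[c:9]([N:7]=[C:2]=[O:8])c1`. As drawn, from left to right, this step is a loss of carbon dioxide from a dioxazolone to an isocyanate (the Lossen type). The pyridine ring carries no further substituent, and one ring carbon stands between C9 and the pyridine nitrogen. No hydrogen stands on any of the reacting atoms. The left side is one molecule, `O=[c:5]1[o:3][n:7][c:2](-[c:9]2cccnc2)[o:8]1`, whose second ring is five-membered and holds two carbons, two oxygens and one nitrogen. In that ring O3 lies between C5 and N7, and O8 lies between C5 and C2. The right side is two molecules: `O=[C:5]=[O:3]`, carbon dioxide, and `[O:8]=[C:2]=[N:7][c:9]1cccnc1`, the isocyanate. The carbon dioxide holds C5, its carbonyl oxygen and O3; the isocyanate holds N7, C2 and O8. C9-N7 forms, the one new bond on the product side, and it places the pyridine ring on N7. C9-C2 breaks, N7-O3 breaks and C5-O8 breaks. O3-C5 rises to a double bond in the carbon dioxide, and C2-O8 rises to a double bond in the isocyanate. The two reaction energies told here are taken between the separate, relaxed molecules of the two sides, as the product side's energy less the reactant side's; in this class one molecule becomes two; energies, geometries and harmonic frequencies alike come from B3LYP-D3(BJ)/def2-SVP, gas phase; each species counts as an ideal gas at 1 atm, 298.15 K. The electronic reaction energy of this step, -42.1 kcal/mol, becomes -56.1 kcal/mol in free energy: the correction amounts to -14.0 kcal/mol. -12.6 kcal/mol is the entropy term by itself: splitting one molecule into two trades vibration for translation and rotation; zero-point energy and thermal enthalpy make up the other -1.4 kcal/mol of the correction. Class aside, over 8,144 computed steps in which one molecule becomes two, none larger than 24 non-hydrogen atoms, the middle one of the corrections is -15.1 kcal/mol; four in five stay between -17.1 kcal/mol and -13.3 kcal/mol; for a step whose class is not counted, that gives: electronic reaction energy less 15.1 kcal/mol, margin 2.0 kcal/mol. That margin comes from the steps counted, most of which lose a small molecule, and does not hold for every class: many steps that split a molecule take off about 18 kcal/mol. Narrowed to this class (256 counted steps) the median correction is -14.1 kcal/mol and four in five fall between -14.6 kcal/mol and -13.7 kcal/mol; the step told here stands inside that range. Knowing the class sharpens the estimate: take 14.1 kcal/mol off the electronic reaction energy of a further step to reach the one in free energy, margin 0.5 kcal/mol, that range's farthest reach from its median; neither margin says how accurate a reaction energy is at this level: each measures the spread of the correction. For this step the count of molecules alone leads to -57.2 kcal/mol, the calculation to -56.1 kcal/mol: a gap of 1.1 kcal/mol, inside the count's margin of 2.0 kcal/mol. By the class's median, -42.1 kcal/mol less 14.1 kcal/mol, the estimate for this step is -56.2 kcal/mol: a gap of 0.1 kcal/mol to the computed -56.1 kcal/mol, inside the class's margin of 0.5 kcal/mol; here the class's rule comes nearer.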